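`O=[C:4]1[N:8](O)[C:9](=O)[CH2:5]1`

Which bonds have to be made and broken among C4, C5, N8 and C9 in `O=[C:4]1[N:8](O)[C:9](=O)[CH2:5]1>>O=[C:4]=[CH2:5].O=[C:9]=[N:8]O`? A class means here the same pattern of bonds that form, break or change their order, between the same elements; its members are steps of two public data sets, computed anew.

Start with what you have on the left, `O=[C:4]1[N:8](O)[C:9](=O)[CH2:5]1`: one molecule, built on a four-membered ring. Walk round that ring with me: C4 is bonded to N8, N8 to C9, C9 to C5, and C5 back to C4. What sits on those four atoms? C4 and C9 each carry a carbonyl oxygen outside the ring, N8 carries a hydroxy group, and C5 is a methylene carbon with its two hydrogens. You can read off that N8 and C5 each stand between the same two carbonyl carbons.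

Now the changes. Which bonds break? C5-C9 breaks, and N8-C4 breaks. Look at those two labels: the two bonds share no atom. Which bonds form between atoms that were apart? None do. What is made here is a second bond between atoms already joined: C5-C4 rises to a double bond, and N8-C9 rises to a double bond. And at the saddle point? There the reacting atoms form a ring of four atoms.

What do you have on the right? Two separate molecules, ketene `O=[C:4]=[CH2:5]` and the second fragment `O=[C:9]=[N:8]O`. C4 now bears two double bonds, one to its oxygen and one to C5. C9 also bears two double bonds, one to its oxygen and one to N8, and the hydroxy group remains on N8.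

The geometries come from B3LYP-D3(BJ)/def2-SVP; the barriers, electronic energies in the gas phase, count from the minimum at the reactant end of the path. The barrier of this step: 49.6 kcal/mol at B3LYP/def2-SVP; 49.7 kcal/mol at B3LYP-D3(BJ)/def2-SVP; the move, +0.1 kcal/mol. The class's own record, 85 steps computed alike: a median move of -0.5 kcal/mol, eight of ten from -0.8 kcal/mol to +0.1 kcal/mol: this step lies at the upper edge of that span. A small median move, -0.5 kcal/mol: what counts on a next step of this class computed alike is the allowance, 0.6 kcal/mol around the barrier at B3LYP/def2-SVP with the median added: it held in eight of ten or more of these steps. This step's own sum, 49.1 kcal/mol, misses its barrier at B3LYP-D3(BJ)/def2-SVP by 0.6 kcal/mol: within the allowance; taken as it is, the barrier at B3LYP/def2-SVP misses that at B3LYP-D3(BJ)/def2-SVP by 0.1 kcal/mol; this step is one of the 85 steps counted.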